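`C[C@H]1CN1[CH2:3][C:1]#[N:7]`

How does the cyano group on this aziridine come to be bound through its nitrogen instead of its carbon, and how high is the barrier of that step?

Start with the two bonds at stake: C3-N7 has to form and C3-C1 has to break. The reaction as drawn is `C[C@H]1CN1[CH2:3][C:1]#[N:7]>>C[C@H]1CN1[CH2:3][N+:7]#[C-:1]`. What changes in this step is this: a carbon-nitrogen bond forms and a carbon-carbon bond breaks; the class of this step holds steps that start from one molecule, taken from two public data sets and computed anew, that share one pattern of such changes with it. For the class it counts which bonds change and which of them share an atom, nothing else in the molecule; no member has more than 10 non-hydrogen atoms.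

Now look at the reactant. It is an aziridine, a three-membered ring of one nitrogen and two carbons. One ring carbon is a stereocentre carrying a methyl group, and the other is a methylene. The ring nitrogen carries the side chain through C3, a methylene carbon whose four partners are two hydrogens, the ring nitrogen and C1. C1 is the carbon of the cyano group, bound to C3 and joined by a triple bond to N7, the terminal atom of the chain. Neither C1 nor N7 bears a formal charge here.

The product is an isocyanide. Its new bond is C3-N7, so C3 now bears N7 in place of C1. N7 stands between C3 and C1 with a formal positive charge, and C1 is the terminal atom, bound to N7 alone, with a formal negative charge.

On geometries from B3LYP-D3(BJ)/def2-SVP throughout: electronic energies in the gas phase, with barriers from the minimum at the reactant end of the path. -0.7 kcal/mol: by so much this step's barrier moves from M06-2X/def2-TZVP, 56.6 kcal/mol, to ωB97M-V/def2-TZVP, 55.9 kcal/mol. The class's own record, 297 steps computed alike: a median move of -0.6 kcal/mol, eight of ten from -1.4 kcal/mol to +2.3 kcal/mol: this step lies inside that span. The class moves by -0.6 kcal/mol in the median, by less than its allowance; on a single step the median may help or not; what carries over to a next step computed alike is the barrier at M06-2X/def2-TZVP plus the class's median, with an allowance of 2.9 kcal/mol, as an estimate of the barrier at ωB97M-V/def2-TZVP: the sum lay that near in eight of ten or more of the steps counted. For this step the sum of 56.6 kcal/mol and the median is 56.0 kcal/mol; the barrier at ωB97M-V/def2-TZVP is 55.9 kcal/mol, 0.1 kcal/mol away, within the allowance; without the median the distance is 0.7 kcal/mol. The 297 steps counted include this step.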